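`C[N-:4][N+:7]#[C:6]C1CCCC1.N#CC[N:5]=[CH2:8]`

Notes to self on what "the barrier" means for one saddle point.

Bonds to make: C6-N5 and N4-C8, in `C[N-:4][N+:7]#[C:6]C1CCCC1.N#CC[N:5]=[CH2:8]>>C[N:4]1[N:7]=[C:6](C2CCCC2)[N:5](CC#N)[CH2:8]1`. On the left, N7 carries the positive charge and is triple-bonded to C6, which bears the cyclopentyl ring. N4 carries the negative charge and the methyl group. In the imine, N5 bears the cyanomethyl group and is double-bonded to the methylene end, C8. N5-C8 drops to a single bond. C6-N7 is drawn triple on the left and double on the right. No bond is drawn as lost outright, and the cyano group stays as it is. The product has a five-membered ring of N4, N7, C6, N5 and C8.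

As drawn, from left to right, this step is a 1,3-dipolar cycloaddition of a nitrile imine to an imine.

So, open questions. How high is the saddle point above the complex? What does each kind of energy make of that same saddle point? Does the treatment of the low modes move the number? Does the standard state move it? Keep in mind when rereading: all the barriers below belong to one structure, and what differs is the quantity quoted. Each shift also names its own setting, and I should read it with that setting attached.

For all that follows, the level is ωB97M-V/def2-TZVP//B3LYP-D3(BJ)/def2-SVP in the gas phase, the energies are given in electronic energy and a barrier is counted from the complex of the two partners, unless something else is named.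

The starting number is a 6.9 kcal/mol barrier in electronic energy above the complex of the two partners at ωB97M-V/def2-TZVP//B3LYP-D3(BJ)/def2-SVP in the gas phase.

Next term: zero-point energy. With it, the calculation arrives at a 7.5 kcal/mol barrier in electronic energy with zero-point energy above the complex of the two partners at ωB97M-V/def2-TZVP//B3LYP-D3(BJ)/def2-SVP in the gas phase. At B3LYP-D3(BJ)/def2-SVP in the gas phase, electronic energy with zero-point energy in place of electronic energy moves the barrier, counted from the complex of the two partners, by 0.6 kcal/mol: the two values count as about the same.

Enthalpy comes next, with a 6.4 kcal/mol barrier in enthalpy above the complex of the two partners at ωB97M-V/def2-TZVP//B3LYP-D3(BJ)/def2-SVP in the gas phase. At B3LYP-D3(BJ)/def2-SVP in the gas phase, enthalpy in place of electronic energy moves the barrier, counted from the complex of the two partners, by 0.5 kcal/mol: the two values count as about the same.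

Then free energy. For activation, this is the reversible work of carrying the starting state up to the saddle point at constant temperature and pressure. The harmonic treatment gives a 10.8 kcal/mol barrier in free energy (harmonic, 1 atm) above the complex of the two partners at ωB97M-V/def2-TZVP//B3LYP-D3(BJ)/def2-SVP in the gas phase. At B3LYP-D3(BJ)/def2-SVP in the gas phase, free energy (harmonic, 1 atm) in place of electronic energy raises the barrier, counted from the complex of the two partners, by 3.9 kcal/mol.

What about the low modes? The treatment after Grimme brings a 9.4 kcal/mol barrier in free energy (low modes after Grimme, 1 atm) above the complex of the two partners at ωB97M-V/def2-TZVP//B3LYP-D3(BJ)/def2-SVP in the gas phase. At B3LYP-D3(BJ)/def2-SVP in the gas phase, free energy (low modes after Grimme, 1 atm) in place of electronic energy raises the barrier, counted from the complex of the two partners, by 2.5 kcal/mol.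

Last comes the standard state. With the other standard state, the harmonic treatment has a 10.8 kcal/mol barrier in free energy (harmonic, 1 M) above the complex of the two partners at ωB97M-V/def2-TZVP//B3LYP-D3(BJ)/def2-SVP in the gas phase. The treatment after Grimme has a 9.4 kcal/mol barrier in free energy (low modes after Grimme, 1 M) above the complex of the two partners at ωB97M-V/def2-TZVP//B3LYP-D3(BJ)/def2-SVP in the gas phase.

Now, where does the step lead? The step lands on a reaction energy that comes to -55.5 kcal/mol in electronic energy between the minima at the two ends of the path at B3LYP-D3(BJ)/def2-SVP in the gas phase. The path closes with a reaction energy that comes to -61.0 kcal/mol in electronic energy between the minima at the two ends of the path at ωB97M-V/def2-TZVP//B3LYP-D3(BJ)/def2-SVP in the gas phase.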